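In `CCOC(=O)C(C)(C)[C:4]#[CH:1].C[S:3][OH:9]>>CCOC(=O)C(C)(C)/[CH:4]=[CH:1]/[S@:3](C)=[O:9]`, what happens to the barrier if the ethoxycarbonyl group is replaced by a propanoyl group?

Let us begin with the bonds that have to change. C4-H9 forms, C1-S3 forms and O9-H9 breaks, while C4-C1, drawn triple in the alkyne, is drawn double in the product, and S3-O9 goes from single to double. H9 leaves O9 for C4, and S3 joins C1.

Now the change itself, taken slowly. The ethoxycarbonyl member starts from `[CH:1]#[C:4]C(C)(C)C(=O)OCC`, the propanoyl member from `[CH:1]#[C:4]C(C)(C)C(=O)CC`, and both meet the same partner, `CSO`. The varied group sits on the carbon that carries the two methyl groups, and that carbon is bonded to C4. The group stands on no reacting atom and next to none: one carbon lies between it and C4. Two questions are open from here. What does the group do to the barrier, and how do the forming and breaking bonds look at each transition state?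

Take the barrier. Energies are given in electronic energy at ωB97M-V/def2-TZVP//B3LYP-D3(BJ)/def2-SVP in the gas phase and a barrier is counted from the separated molecules, unless something else is named. In the calculation, from the propanoyl member to the ethoxycarbonyl member the barrier in electronic energy above the separated molecules at ωB97M-V/def2-TZVP//B3LYP-D3(BJ)/def2-SVP in the gas phase goes down by 1.4 kcal/mol, from 15.4 kcal/mol to 14.0 kcal/mol.

Now the transition states. By bond order is meant the Wiberg bond order in the IAO basis, by charge the IAO charge, at B3LYP-D3(BJ)/def2-SVP. As for its place on the path, the transition state is central in both members. Of the reacting atoms, C4 is the one bonded to the carbon that carries the group. How do C4-H9 and O9-H9, the two bonds at H9, stand against each other? At the transition state of the ethoxycarbonyl member, O9-H9 and C4-H9 are about equally far along, and at the transition state of the propanoyl member, O9-H9 and C4-H9 are about equally far along.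

That leaves C1-S3, at the other end of the alkyne, and the charges on the reacting atoms. Set side by side, the two members are about the same in the share of its change in bond order that C4-H9 has made, the share of its change in bond order that C1-S3 has made, the share of its change in bond order that O9-H9 has made, the charge on C4, the charge on C1, the charge on S3, the charge on O9 and the charge on H9, all at the transition state.

Where does the step end? For the two products, the reaction energy in electronic energy between the separate, relaxed molecules of the two sides at ωB97M-V/def2-TZVP//B3LYP-D3(BJ)/def2-SVP in the gas phase for the ethoxycarbonyl member, -31.9 kcal/mol, is lower than that for the propanoyl member, -30.4 kcal/mol.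

Last, a second look at the two barriers: the barrier in electronic energy above the separated molecules at B3LYP-D3(BJ)/def2-SVP in the gas phase for the propanoyl member, 8.6 kcal/mol, is higher than that for the ethoxycarbonyl member, 7.3 kcal/mol.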